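Bonds to make and break, read off `C/[CH:4]=[C:7](\N)[C:9](O)=[O:5]>>C[CH:4]1[O:5][C:9](O)=[C:7]1N`: C4-O5, C7-C4, C9-C7 and C9-O5. The steps classed with this one are steps that start from one molecule, taken from a public data set and computed anew; they share one pattern of bonds with it: a carbon-oxygen bond forms, a carbon-carbon single bond becomes a double bond, a carbon-carbon double bond becomes a single bond and a carbon-oxygen double bond becomes a single bond. In the steps of one class the same bonds change and the same ones share an atom; the members have at most 9 non-hydrogen atoms.

Start with the reactant `C/[CH:4]=[C:7](\N)[C:9](=[O:5])O`, one neutral open-chain molecule: a carboxylic acid with an amino group and a carbon-carbon double bond on the carbon next to the acid carbon. C4 is the alkene end and bears the methyl group and one hydrogen. C7, its partner in the double bond, bears the amino group and is joined to C9. C9 is the acid carbon, with its hydroxyl group and the carbonyl oxygen O5. Of the four bonds, C4-O5 is the one new bond; the other three stay between the same atoms and change order. C4-O5 forms between the two ends of the chain C4, C7, C9, O5. C7-C4 drops to a single bond, C9-C7 rises to a double bond, and C9-O5 drops to a single bond. What is new in the product `C[CH:4]1[O:5][C:9](O)=[C:7]1N` is a four-membered ring of C4, O5, C9 and C7, with its double bond between C7 and C9. In that ring C4 now bears the methyl group and one hydrogen, C7 the amino group, and C9 the hydroxyl group.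

Both barriers are electronic energies in the gas phase, counted from the minimum at the reactant end of the path, on geometries from B3LYP-D3(BJ)/def2-SVP. This step's barrier is 64.6 kcal/mol at B3LYP-D3(BJ)/def2-SVP and 62.2 kcal/mol at ωB97M-V/def2-TZVP: it moves by -2.4 kcal/mol. Over 123 steps of the class, computed alike, that change has a median of -2.1 kcal/mol; its middle eight tenths run from -4.3 kcal/mol to -0.6 kcal/mol: this step lies inside that span. The class's median move, -2.1 kcal/mol, is smaller than the allowance, so it is the allowance that counts; the barrier at ωB97M-V/def2-TZVP of a next step computed alike is estimated by its barrier at B3LYP-D3(BJ)/def2-SVP with the class's median added, give or take 2.2 kcal/mol: in the class itself that held for eight of ten or more of the steps. Two distances for this step: 2.4 kcal/mol between its barriers at B3LYP-D3(BJ)/def2-SVP and at ωB97M-V/def2-TZVP as they stand, 0.3 kcal/mol once the median is added (62.5 kcal/mol): the latter is within the allowance. This step belongs to the 123 steps counted.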